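`[cH:5]1[c:2]([c:11](c(cc1)Cl)[Cl:8])-[c:4]1[n:3]c2ccccn2[c:1]1[C:9]1=NN(c2c(cccc2Cl)Cl)C(=O)C[CH2:7]1`

The bond C4-C2 is the part that moves. I look at the whole molecule: `[cH:5]1[c:2]([c:11](c(cc1)Cl)[Cl:8])-[c:4]1[n:3]c2ccccn2[c:1]1[C:9]1=NN(c2c(cccc2Cl)Cl)C(=O)C[CH2:7]1`. The source of the coordinates and energies is OrbMol v2, a neural network potential. I start with the axis. C4 sits in a five-membered ring fused to a six-membered ring, and that five-membered ring also holds N3 and C1. C2 sits in a benzene ring. What happens here is a turn around the bond that joins two aromatic rings, through the flat form. I walk around the axis next. C1 is bonded to C9. C9 belongs to a second six-membered ring, which holds two adjacent nitrogens, a carbonyl and C7. The far nitrogen of that ring carries a further benzene ring with two chlorines. Of the four atoms beside the axis, C1 bears an alkene or imine carbon, N3 is bare, C11 bears a chlorine and C5 bears a hydrogen. In the flat form C1 lines up with C5, and N3 with C11.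

The drawing leaves me several questions. How far does the axis turn at each point? Does the saddle point sit fully in one plane? What gets tightest at each passing pair? Does the angle at C4 give way? Does the group on C1 stay still? How high is the barrier, and where does the end lie against the start?

I take the shape first. At the start the twist about C4-C2 is about 55°, at the saddle point 11°, at the end about 65°. The torsion angle C1-C4-C2-C11 is 168° at the saddle. The angle C1-C4-C2 passes from 129° at the start to 127° at the saddle and to 126° at the end. C9-C1 turns as well on the way. Where C1 passes C5, the nearest approach is H7···H5 at 2.25 Å. Where N3 passes C11, N3···Cl8 closes to 2.88 Å in the transition state. The potential approximates ωB97M-V with def2-TZVPD. Now I turn to the energies. The measure is gas-phase electronic energy, from the starting form. I read off a 12.2 kcal/mol barrier. The path started from one initial conformer. The end lies 1.6 kcal/mol above the start. I also note 10.6 kcal/mol for the reverse step. Only this passage was computed, not the one that brings C1 past C11.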